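`Fc1cccc([N:1]=[N+:7]=[N-:5])c1.N#CC[CH:8]=[CH2:9]`

N1, at one end of the chain of N1, N7 and N5, carries a benzene ring with a fluorine meta to it, and N5 is the open end of that chain. On the alkene, C8 bears a cyanomethyl group and C9 is a methylene end. The reaction as drawn is `Fc1cccc([N:1]=[N+:7]=[N-:5])c1.N#CC[CH:8]=[CH2:9]>>N#CC[C@H:8]1[N:5]=[N:7][N:1](c2cccc(F)c2)[CH2:9]1`.

The step drawn here, read from left to right, is a 1,3-dipolar cycloaddition of an azide to an alkene.

Which bonds must change? N1-C9 forms and N5-C8 forms, and these two new bonds close a five-membered ring of N1, N7, N5, C8 and C9.

What should such a pair of molecules do? The forecaster judged the alkene to be unactivated, with the cyano group insulated by a methylene. Such an alkene would react sluggishly with an azide. The fluorine would pull density from the azide and would do nothing to help. The forecaster reasoned that two pi bonds would be traded for two sigma bonds in the new ring, and that this trade should release energy.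

How high is the pass between the two sides? Energies are given in electronic energy at ωB97M-V/def2-TZVP//B3LYP-D3(BJ)/def2-SVP in the gas phase and a barrier is counted from the separated molecules, unless something else is named. The calculation arrives at a barrier of 18.4 kcal/mol at ωB97M-V/def2-TZVP//B3LYP-D3(BJ)/def2-SVP in the gas phase, in electronic energy, above the separated molecules. The blind forecast of 24.0 kcal/mol for the barrier in electronic energy above the separated molecules at ωB97M-V/def2-TZVP//B3LYP-D3(BJ)/def2-SVP in the gas phase turned out 5.6 kcal/mol too high.

Does that figure change with the kind of energy? With zero-point energy comes a barrier of 19.5 kcal/mol at ωB97M-V/def2-TZVP//B3LYP-D3(BJ)/def2-SVP in the gas phase, in electronic energy with zero-point energy, above the separated molecules. Enthalpy brings a barrier of 18.9 kcal/mol at ωB97M-V/def2-TZVP//B3LYP-D3(BJ)/def2-SVP in the gas phase, in enthalpy, above the separated molecules. Free energy has a barrier of 31.9 kcal/mol at ωB97M-V/def2-TZVP//B3LYP-D3(BJ)/def2-SVP in the gas phase, in free energy (harmonic, 1 atm), above the separated molecules. The treatment of the low modes gives a barrier of 33.2 kcal/mol at ωB97M-V/def2-TZVP//B3LYP-D3(BJ)/def2-SVP in the gas phase, in free energy (low modes after Grimme, 1 atm), above the separated molecules.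

For a dissolved species, the standard state of a free energy is a fixed concentration of solute, in place of a fixed gas pressure. That reference brings a barrier of 30.0 kcal/mol at ωB97M-V/def2-TZVP//B3LYP-D3(BJ)/def2-SVP in the gas phase, in free energy (harmonic, 1 M), above the separated molecules. With the low modes treated in their own way, it brings a barrier of 31.3 kcal/mol at ωB97M-V/def2-TZVP//B3LYP-D3(BJ)/def2-SVP in the gas phase, in free energy (low modes after Grimme, 1 M), above the separated molecules.

What does the method do on unchanged geometries? Level after level on the same structures (the saddle point and the minima on both sides, from B3LYP-D3(BJ)/def2-SVP), the barrier in electronic energy above the separated molecules in the gas phase reads 12.3 kcal/mol at B3LYP-D3(BJ)/def2-SVP, 18.5 kcal/mol at B3LYP/6-31G(d), 17.2 kcal/mol at M06-2X/6-311+G(d,p), 20.9 kcal/mol at M06-2X/def2-TZVP and 18.4 kcal/mol at ωB97M-V/def2-TZVP. Set against the geometry's own level, in electronic energy in the gas phase, the change from B3LYP-D3(BJ)/def2-SVP to B3LYP/6-31G(d)//B3LYP-D3(BJ)/def2-SVP raises the barrier, counted from the separated molecules, by 6.2 kcal/mol. Next, in electronic energy in the gas phase, the change from B3LYP-D3(BJ)/def2-SVP to M06-2X/6-311+G(d,p)//B3LYP-D3(BJ)/def2-SVP raises the barrier, counted from the separated molecules, by 4.9 kcal/mol. Then in electronic energy in the gas phase, the change from B3LYP-D3(BJ)/def2-SVP to M06-2X/def2-TZVP//B3LYP-D3(BJ)/def2-SVP raises the barrier, counted from the separated molecules, by 8.6 kcal/mol.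

What does a continuum medium do? At B3LYP-D3(BJ)/def2-SVP, in electronic energy, a conductor-like polarizable continuum model of acetonitrile in place of the gas phase raises the barrier, counted from the separated molecules, by 1.5 kcal/mol. At B3LYP-D3(BJ)/def2-SVP, in electronic energy, the SMD (solvation model based on density) continuum model of acetonitrile in place of the gas phase moves the barrier, counted from the separated molecules, by 0.1 kcal/mol: the two values count as about the same. At B3LYP-D3(BJ)/def2-SVP, in electronic energy, a conductor-like polarizable continuum model of toluene in place of the gas phase moves the barrier, counted from the separated molecules, by 0.9 kcal/mol: the two values count as about the same. At B3LYP-D3(BJ)/def2-SVP, in electronic energy, the SMD (solvation model based on density) continuum model of toluene in place of the gas phase moves the barrier, counted from the separated molecules, by 0.5 kcal/mol: the two values count as about the same.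

Where does the step lead? The path closes with a reaction energy of -26.3 kcal/mol at ωB97M-V/def2-TZVP//B3LYP-D3(BJ)/def2-SVP in the gas phase, in electronic energy, between the minima at the two ends of the path. The geometry's own level gives a reaction energy of -21.9 kcal/mol at B3LYP-D3(BJ)/def2-SVP in the gas phase, in electronic energy, between the minima at the two ends of the path. The relaxed molecules show a reaction energy of -31.4 kcal/mol at ωB97M-V/def2-TZVP//B3LYP-D3(BJ)/def2-SVP in the gas phase, in electronic energy, between the separate, relaxed molecules of the two sides. The blind forecast of -20.0 kcal/mol for the reaction energy in electronic energy between the separate, relaxed molecules of the two sides at ωB97M-V/def2-TZVP//B3LYP-D3(BJ)/def2-SVP in the gas phase turned out 11.4 kcal/mol too high.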